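I start with what the forecaster had in front of it. It could see the structures, the bonds that change, the level and the medium. It could see no number from the calculation. I take the same seat and read the same drawing: `O=C1CC[N+:3](=[CH2:7])[N-:8]1.COB(OC)[CH:5]=[CH2:4]>>COB(OC)[C@H:5]1[CH2:7][N:3]2CCC(=O)[N:8]2[CH2:4]1`. As drawn, from left to right, this step is a 1,3-dipolar cycloaddition of an azomethine imine to an alkene. Partner A is `[CH2:7]=[N+:3]1CCC(=O)[N-:8]1`, which bears N3, C7 and N8, and partner B is `[CH2:4]=[CH:5]B(OC)OC`, which bears C4 and C5.

I read partner A atom by atom. It has a ring of five atoms with one carbonyl group. N3 carries the positive charge and a double bond to the methylene carbon C7. N8 carries the negative charge and sits between N3 and the carbonyl carbon. Now partner B. C5 bears the dimethoxyboryl group, and C4 is the terminal carbon of the double bond.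

What must change? Two bonds form, C7-C5 and N8-C4. C7-N3 drops to a single bond. C5-C4 drops to a single bond. In the product, C7 is joined to N3 and C5, and N8 is joined to N3, C4 and the carbonyl carbon. So a second ring closes, and the two rings share both nitrogen atoms.

I take the forecaster's route next. The forecaster reasoned that the negative charge made N8 the nucleophilic end of the dipole. It reasoned that boron would accept electron density, so that charge building at C5 would be stabilised and attack would be steered to C4. The forecaster concluded that these two tendencies pointed the same way. N8-C4 should then be distinctly the shorter bond at the transition state, and C7-C5 should trail it. The forecaster judged the dimethoxyboryl group a modest activator. It reasoned that the carbonyl stabilised the dipole. Those two points should set its figure for the barrier above the complex. The forecaster pictured both forming bonds still well short of their final lengths, and it judged that the transition state would be central.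

I stop retelling there and turn to the calculation. The path runs in one stage. This path is the exo one, with the dimethoxyboryl group as the reference group. I go one bond at a time.

The optimised saddle point has C7-C5 at 2.19 Å at the transition state. The forecast of 2.35 Å for C7-C5 was 0.16 Å too long. Now the other new bond. Here the same structure has N8-C4 at 2.18 Å. The forecast of 2.12 Å for N8-C4 was 0.06 Å too short, which counts as a hit. I want a scale for these two lengths. The path ends with C7-C5 at 1.55 Å at the product end of the path and N8-C4 at 1.45 Å.

Next I need bond orders. The bond orders are of Wiberg's kind, in the IAO basis and the charges are IAO charges, at B3LYP-D3(BJ)/def2-SVP. The new bonds carry a bond order of 0.38 for C7-C5 at the transition state and a bond order of 0.35 for N8-C4. The two drawn double bonds stand at a bond order of 1.36 for C7-N3 and a bond order of 1.48 for C5-C4. How far have the new bonds come? C7-C5 has covered 39% of the way to its product bond order. N8-C4 has covered 35% of the way to its product bond order. On average the two forming bonds stand at 37% of their change in bond order. The saddle point also has a synchronicity of 0.95 at the transition state. The blind forecast that the transition state would be central does not hold: the transition state is early.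

Now I go to the energies. What follows is electronic energy with zero-point energy at ωB97M-V/def2-TZVP on geometries from B3LYP-D3(BJ)/def2-SVP in the gas phase, with each barrier counted from the complex of the two partners, wherever nothing else is named. What does it cost to bend the partners? The electronic distortion energy of partner A at B3LYP-D3(BJ)/def2-SVP in the gas phase, 14.6 kcal/mol, is larger than that of partner B, 7.5 kcal/mol.

I check the frontier orbitals of the two partners. The gap from the HOMO of partner A to the LUMO of partner B at B3LYP-D3(BJ)/def2-SVP, 5.6 eV, and the gap from the HOMO of partner B to the LUMO of partner A at B3LYP-D3(BJ)/def2-SVP, 5.7 eV, are about the same.

The medium comes next, with toluene and then acetonitrile. Going from the gas phase to the SMD (solvation model based on density) continuum model of toluene at B3LYP-D3(BJ)/def2-SVP, in electronic energy, raises the barrier, counted from the separated molecules, by 1.4 kcal/mol. Going from the gas phase to the SMD (solvation model based on density) continuum model of acetonitrile at B3LYP-D3(BJ)/def2-SVP, in electronic energy, raises the barrier, counted from the separated molecules, by 3.6 kcal/mol.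

I look at the step as a whole. Between its two ends the calculation gives a -29.1 kcal/mol reaction energy between the minima at the two ends of the path, in electronic energy with zero-point energy at ωB97M-V/def2-TZVP//B3LYP-D3(BJ)/def2-SVP in the gas phase.

One height remains, the climb out of the complex. I line it up across the levels. With the saddle point and the minima on both sides kept as optimised at B3LYP-D3(BJ)/def2-SVP, the barrier in electronic energy with zero-point energy above the complex of the two partners in the gas phase comes to 14.4 kcal/mol at B3LYP-D3(BJ)/def2-SVP, 15.5 kcal/mol at M06-2X/6-311+G(d,p), 12.1 kcal/mol at PBE0-D3(BJ)/def2-TZVP, 16.6 kcal/mol at ωB97X-D/6-311+G(d,p) and 15.6 kcal/mol at ωB97M-V/def2-TZVP. The blind forecast of 11.0 kcal/mol for the barrier in electronic energy with zero-point energy above the complex of the two partners at ωB97M-V/def2-TZVP//B3LYP-D3(BJ)/def2-SVP in the gas phase was 4.6 kcal/mol too low.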